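At the reactant end of the path, before any bond has started to change, the reaction stands as drawn: `C/[N:7]=[N+:3](\C)[N-:2]C(=O)C(F)(F)F.CC(=O)[C:8]#[CH:4]>>CC(=O)[C:8]1=[CH:4][N:2](C(=O)C(F)(F)F)[N:3](C)[N:7]1C`. The step drawn here, read from left to right, is a 1,3-dipolar cycloaddition of an azimine to an alkyne.

The azimine `C/[N:7]=[N+:3](\C)[N-:2]C(=O)C(F)(F)F` is an open chain of three nitrogen atoms: N7, N3 and N2. N7 stands at one end of the chain, carries a methyl group and is drawn with a double bond to N3. N3, the middle atom, carries a second methyl group and the formal positive charge. N2 stands at the other end, carries the formal negative charge and is joined to N3 by a single bond. Its substituent is a trifluoroacetyl group: a carbonyl carbon stands next to N2, and that carbon carries a trifluoromethyl group.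

The alkyne `CC(=O)[C:8]#[CH:4]` brings two reacting carbons, C8 and C4, joined by a triple bond. C4 is the terminal carbon and bears a hydrogen atom. C8 bears an acetyl group, whose carbonyl carbon stands next to C8 and carries a methyl group. At this end of the path, no bond joins the chain to the alkyne.

The drawn structures say which atoms are to meet. The two ends of the nitrogen chain take up the two alkyne carbons, and no new bond reaches N3. N7, the end with the methyl group, goes to C8, the carbon with the acetyl group: N7-C8 forms. N2, the end with the trifluoroacetyl group, goes to C4, the carbon with the hydrogen atom: N2-C4 forms. In the same step N7-N3 drops to a single bond, and C8-C4, triple in the alkyne, is a double bond in the product. N3-N2 is drawn as a single bond on both sides of the reaction. At the saddle point the reacting atoms N7, N3, N2, C4 and C8 form a ring of five atoms.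

The product `CC(=O)[C:8]1=[CH:4][N:2](C(=O)C(F)(F)F)[N:3](C)[N:7]1C` is drawn with a ring of five atoms, three of nitrogen and two of carbon, and with no formal charge on any atom. Each group stays on the atom that bore it: the trifluoroacetyl group on N2, the methyl groups on N3 and N7, the acetyl group on C8 and the hydrogen atom on C4.

A bond's progress is the share made of its change in Wiberg bond order from end to end of the path; the energies, electronic, in the gas phase, at B3LYP-D3(BJ)/def2-SVP, count from the complex of the two partners. This step's barrier is 13.8 kcal/mol and its reaction energy -56.0 kcal/mol. The saddle point in numbers: N7-C8 2.41 Å (bond order 0.23) and N2-C4 1.93 Å (bond order 0.43). On the mean the two forming bonds have come 31% of their way at the saddle point; the 158 steps of its class computed alike show a median of 30%, eight of ten between 28% and 32%: this step lies at the upper edge of that span. Up to a reaction energy of -51.5 kcal/mol, their median, these steps make up the more downhill half, with saddle points at a median of 29%; the other half at 30%: in this class the two halves do not part clearly; this step is of the more downhill half. Its class beside two others computed alike, in the order of their median reaction energies; each gives that median and the median of how far the bonds have come at the saddle points: this step's own class, 158 steps: -51.5 kcal/mol, 30%; 68 steps of the kind a [2+2] cycloaddition of two ketenes to a cyclobutane-1,3-dione: -27.8 kcal/mol, 39%; 90 steps of the kind a retro-Diels-Alder loss of an alkyne from a 7-oxanorbornadiene to a furan: +11.2 kcal/mol, 60%.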